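How high is the barrier of this step, and how much does the number differ from one level of theory to another?

Let us begin with the drawing: `CS(=O)(=O)n1[cH:9][cH:6][cH:7][cH:1]1.c1coc([CH:3]=[O:2])n1>>CS(=O)(=O)N1[C@@H:9]2[CH:6]=[CH:7][C@H:1]1[O:2][C@@H:3]2c1ncco1`. On the pyrrole side, a methanesulfonyl group sits on the ring nitrogen, and C9 and C1 are the two ring carbons bonded to that nitrogen. On the aldehyde side, C3 carries O2 by a double bond, and it sits on the oxazole carbon that stands between the ring oxygen and the ring nitrogen. The drawing asks for two new bonds, C9-C3 and C1-O2. C6-C7 rises to a double bond, while C9-C6, C7-C1 and C3-O2 each drop to a single bond.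

As drawn, from left to right, this step is a hetero-Diels-Alder reaction of a diene with a heterodienophile.

At the saddle point the reacting atoms form a ring of six atoms, and the shape is exo. That saddle point and the minima on both sides were optimised at B3LYP-D3(BJ)/def2-SVP; every other level here is a single point on those geometries. How high is the barrier on these structures, what does the reaction energy come to, and how far do the numbers differ at the other levels?

Unless something else is named, barriers are counted from the separated molecules and given in electronic energy, in the gas phase, at B3LYP-D3(BJ)/def2-SVP.

The calculation gives a barrier that comes to 24.1 kcal/mol above the separated molecules, in electronic energy at B3LYP-D3(BJ)/def2-SVP in the gas phase. Alongside it stands a reaction energy that comes to 11.8 kcal/mol between the separate, relaxed molecules of the two sides, in electronic energy at B3LYP-D3(BJ)/def2-SVP in the gas phase.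

Now the other levels. Two of them differ from the geometry's own level in the dispersion term, and they differ from each other in basis set. The one that shares the geometry's basis set has a barrier that comes to 34.7 kcal/mol above the separated molecules, in electronic energy at B3LYP/def2-SVP//B3LYP-D3(BJ)/def2-SVP in the gas phase. Its companion is a reaction energy that comes to 20.4 kcal/mol between the separate, relaxed molecules of the two sides, in electronic energy at B3LYP/def2-SVP//B3LYP-D3(BJ)/def2-SVP in the gas phase. Going from B3LYP-D3(BJ)/def2-SVP to B3LYP/def2-SVP//B3LYP-D3(BJ)/def2-SVP, in electronic energy in the gas phase, raises the barrier, counted from the separated molecules, by 10.6 kcal/mol.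

The other one of this pair has a barrier that comes to 33.8 kcal/mol above the separated molecules, in electronic energy at B3LYP/6-31G(d)//B3LYP-D3(BJ)/def2-SVP in the gas phase. Next to it comes a reaction energy that comes to 18.5 kcal/mol between the separate, relaxed molecules of the two sides, in electronic energy at B3LYP/6-31G(d)//B3LYP-D3(BJ)/def2-SVP in the gas phase. Going from B3LYP-D3(BJ)/def2-SVP to B3LYP/6-31G(d)//B3LYP-D3(BJ)/def2-SVP, in electronic energy in the gas phase, raises the barrier, counted from the separated molecules, by 9.7 kcal/mol.

A third level keeps the functional and the dispersion term of the geometry's own level and changes the basis set. Here the step has a barrier that comes to 30.3 kcal/mol above the separated molecules, in electronic energy at B3LYP-D3(BJ)/def2-TZVP//B3LYP-D3(BJ)/def2-SVP in the gas phase. Beside it stands a reaction energy that comes to 18.0 kcal/mol between the separate, relaxed molecules of the two sides, in electronic energy at B3LYP-D3(BJ)/def2-TZVP//B3LYP-D3(BJ)/def2-SVP in the gas phase. Going from B3LYP-D3(BJ)/def2-SVP to B3LYP-D3(BJ)/def2-TZVP//B3LYP-D3(BJ)/def2-SVP, in electronic energy in the gas phase, raises the barrier, counted from the separated molecules, by 6.2 kcal/mol.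

The last level keeps the basis set and the dispersion term and changes the functional. The step then has a barrier that comes to 20.3 kcal/mol above the separated molecules, in electronic energy at PBE0-D3(BJ)/def2-SVP//B3LYP-D3(BJ)/def2-SVP in the gas phase. With it goes a reaction energy that comes to 4.3 kcal/mol between the separate, relaxed molecules of the two sides, in electronic energy at PBE0-D3(BJ)/def2-SVP//B3LYP-D3(BJ)/def2-SVP in the gas phase. Going from B3LYP-D3(BJ)/def2-SVP to PBE0-D3(BJ)/def2-SVP//B3LYP-D3(BJ)/def2-SVP, in electronic energy in the gas phase, lowers the barrier, counted from the separated molecules, by 3.8 kcal/mol. Outside that comparison, ωB97M-V/def2-TZVP, which benchmarks usually find more accurate, gives this step a barrier of 26.2 kcal/mol and a reaction energy of +7.0 kcal/mol on the same geometries.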